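`C=C(C)[C@@H]1CC[C@H]2C[C:4](=[O:1])C[C@@H](C)[C@]2(C)C1.[IrH+:3]<-1<-2<-3<-4<-5([N:2](S(C)(=O)=O)CC[NH2:7]5)<-[c-]5(C)[c]4([c]1([c]2(C)[c]53C)C)C`

The fused carbon rings, the isopropenyl group and the ring methyl groups come through this step untouched, and the methanesulfonyl group stays on N2. Here is the step, a ketone meeting an iridium hydride complex: `C=C(C)[C@@H]1CC[C@H]2C[C:4](=[O:1])C[C@@H](C)[C@]2(C)C1.[IrH+:3]<-1<-2<-3<-4<-5([N:2](S(C)(=O)=O)CC[NH2:7]5)<-[c-]5(C)[c]4([c]1([c]2(C)[c]53C)C)C>>C=C(C)[C@@H]1CC[C@H]2C[C@@H:4]([OH:1])C[C@@H](C)[C@]2(C)C1.[Ir+:3]<-1<-2<-3<-45(<-[c]6(C)[c]4([c]3(C)[c]2([c-]16C)C)C)[NH:7]CC[N:2]5S(=O)(C)=O`

The step is the reduction of a carbonyl group by an iridium hydride and the amine bound beside it. An arrow in the drawing shows a ligand atom that lends electrons to the metal, and arrows from neighbouring carbons stand together for one side-on hold. Both energies and geometries are those of OrbMol v2 (a neural network potential). In the starting complex Ir3 carries pentamethylcyclopentadienyl and a mesylated ethylenediamine. Reading the labels, H3 sits on iridium, H7 sits on N7, and C4 carries O1 as the ketone. The whole is neutral, as the charges drawn on the metal and on its ring cancel. The two drawn molecules lie together as one complex at the start and at the end. In the drawing C4-H3 and O1-H7 form, and Ir3-H3 and N7-H7 break.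

The forecaster had the drawing, the kind of step, the method and a note on the starting form, but no number. The forecaster reasoned that the hydride H3 and the acidic N7-H7 sat side by side, letting the ketone take both hydrogens from outside the coordination sphere. It pictured a ring-like saddle in which H3 moved to C4 as O1 drew H7 from N7, with the hydride leading and the proton following almost merged with it. It judged that the electron-rich ring on iridium made the hydride a strong donor, while the sulfonyl group withdrew electron density and helped stabilise the unsaturated product. The start looked like a hydrogen-bonded pair, and the barrier had to pay for losing part of that bond, yet it seemed modest, as the contact between H7 and O1 activated the carbonyl throughout. Against this the forecaster weighed the unconjugated ketone, some steric strain from nearby substituents, and nothing around the complex to support charge separation. Overall, it set the new bonds to carbon and oxygen against the lost hydride and an unsaturated amido centre, and reasoned that donation from nitrogen and a hydrogen bond from the alcohol won part of the cost back, which left the step slightly uphill. At the saddle, the forecaster pictured the forming bond still long and the bond to iridium stretched only a little.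

Now the calculation. OrbMol v2 aims to copy ωB97M-V/def2-TZVPD; a small network taught at this level on similar steps corrected its electronic energies. The electronic energies include no zero-point energy, and a hydrogen moves in this step. Gas-phase electronic energy is meant, measured from the starting form. The step takes a climb of 27.8 kcal/mol to the saddle point. The start is one located arrangement of the partners, in one conformer, which need not be the lowest. Counted from the start, the final form is 13.4 kcal/mol higher. How did the forecast do on energy? The guess for the barrier, 11.0 kcal/mol, ended up 16.8 kcal/mol too low, and for end minus start the guess stood at 3.0 kcal/mol, 10.4 kcal/mol too low.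

On to the geometry. At the transition state the hydride lies nearer to carbon than to the metal but still bridges both, and the proton is on the move. C4-H3 is 1.24 Å in the transition state and 1.09 Å at the end. For C4-H3 at the saddle point the guess was 1.55 Å, 0.31 Å too long. Ir3-H3 is 1.59 Å at the start and 1.84 Å at the saddle. On Ir3-H3 in the transition state the forecaster named 1.73 Å, which is 0.11 Å too short. N7-H7 is 1.02 Å at the start and 1.17 Å in the transition state. O1-H7 is 0.98 Å at the end. O1-C4 moves from 1.22 Å through 1.33 Å at the saddle to 1.43 Å. Ir3-N7 measures 2.09 Å at the saddle, against 2.14 Å at the start and 1.98 Å at the end. Ir3-N2 moves from 2.15 Å through 2.08 Å in the transition structure to 2.01 Å. The angle N7-H7-O1 is 166° at the saddle. The saddle-point length of O1-H7 is left out, as the method fixes it less well.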